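Look at the left side of `c1cc([C@H:7]2[CH:8]=[CH:6][O:2]2)ccn1>>c1cc(/[CH:7]=[CH:8]/[CH:6]=[O:2])ccn1`: a pyridine ring sits on C7, joined through the ring carbon opposite its nitrogen. C7 also carries one hydrogen and is bonded to O2 and C8. O2 is bonded to C6, and C6 and C8 share the double bond. The ring in the starting material has four atoms. On the right that ring is gone: O2-C7 breaks, O2-C6 rises to a double bond, C8-C7 rises to a double bond and C6-C8 drops to a single bond. The pyridine ring stays on C7 throughout.

As drawn, from left to right, this step is a four-electron ring opening of a 2H-oxete.

How high is the climb to the saddle point? How far does that figure move with the kind of energy, and how far with the level and the medium?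

For the figures that come next, unless something else is named, an energy here is an electronic energy at ωB97M-V/def2-TZVP on geometries from B3LYP-D3(BJ)/def2-SVP in the gas phase, and a barrier is counted from the reactant at its lowest located minimum. The step faces a 23.1 kcal/mol barrier in electronic energy above the reactant at its lowest located minimum at ωB97M-V/def2-TZVP//B3LYP-D3(BJ)/def2-SVP in the gas phase.

Now go through the kinds of energy, one at a time. Zero-point energy comes next, with a 21.8 kcal/mol barrier in electronic energy with zero-point energy above the reactant at its lowest located minimum at ωB97M-V/def2-TZVP//B3LYP-D3(BJ)/def2-SVP in the gas phase. Enthalpy brings a 21.7 kcal/mol barrier in enthalpy above the reactant at its lowest located minimum at ωB97M-V/def2-TZVP//B3LYP-D3(BJ)/def2-SVP in the gas phase. Free energy then brings a 22.2 kcal/mol barrier in free energy (harmonic, 1 atm) above the reactant at its lowest located minimum at ωB97M-V/def2-TZVP//B3LYP-D3(BJ)/def2-SVP in the gas phase. With the low modes treated after Grimme, the step has a 21.9 kcal/mol barrier in free energy (low modes after Grimme, 1 atm) above the reactant at its lowest located minimum at ωB97M-V/def2-TZVP//B3LYP-D3(BJ)/def2-SVP in the gas phase.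

The standard state of a free energy for dissolved species is the fixed concentration at which each species is taken to be present.

On that footing, the harmonic treatment gives a 22.2 kcal/mol barrier in free energy (harmonic, 1 M) above the reactant at its lowest located minimum at ωB97M-V/def2-TZVP//B3LYP-D3(BJ)/def2-SVP in the gas phase. The low-mode treatment gives a 21.9 kcal/mol barrier in free energy (low modes after Grimme, 1 M) above the reactant at its lowest located minimum at ωB97M-V/def2-TZVP//B3LYP-D3(BJ)/def2-SVP in the gas phase.

Now the level changes: with the saddle point and the minima on both sides kept as optimised at B3LYP-D3(BJ)/def2-SVP, the barrier in electronic energy above the reactant at its lowest located minimum in the gas phase comes to 18.9 kcal/mol at B3LYP-D3(BJ)/def2-SVP, 25.6 kcal/mol at M06-2X/def2-TZVP, 22.4 kcal/mol at ωB97X-D/6-311+G(d,p), 24.7 kcal/mol at ωB97X-D/def2-SVP and 23.1 kcal/mol at ωB97M-V/def2-TZVP. Taking the other levels in turn, in electronic energy in the gas phase, the change from B3LYP-D3(BJ)/def2-SVP to M06-2X/def2-TZVP//B3LYP-D3(BJ)/def2-SVP raises the barrier, counted from the reactant at its lowest located minimum, by 6.7 kcal/mol. Next, in electronic energy in the gas phase, the change from B3LYP-D3(BJ)/def2-SVP to ωB97X-D/def2-SVP//B3LYP-D3(BJ)/def2-SVP raises the barrier, counted from the reactant at its lowest located minimum, by 5.7 kcal/mol. Then, in electronic energy in the gas phase, the change from B3LYP-D3(BJ)/def2-SVP to ωB97X-D/6-311+G(d,p)//B3LYP-D3(BJ)/def2-SVP raises the barrier, counted from the reactant at its lowest located minimum, by 3.5 kcal/mol.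

Last comes the medium, with two solvents and two continuum models for each, which makes four cases. In the first case, going from the gas phase to a conductor-like polarizable continuum model of acetonitrile at B3LYP-D3(BJ)/def2-SVP, in electronic energy, moves the barrier, counted from the reactant at its lowest located minimum, by 0.9 kcal/mol, which counts as about the same. In the second, going from the gas phase to the SMD (solvation model based on density) continuum model of acetonitrile at B3LYP-D3(BJ)/def2-SVP, in electronic energy, moves the barrier, counted from the reactant at its lowest located minimum, by 0.5 kcal/mol, which counts as about the same. In the third, going from the gas phase to a conductor-like polarizable continuum model of toluene at B3LYP-D3(BJ)/def2-SVP, in electronic energy, moves the barrier, counted from the reactant at its lowest located minimum, by 0.5 kcal/mol, which counts as about the same. In the fourth, going from the gas phase to the SMD (solvation model based on density) continuum model of toluene at B3LYP-D3(BJ)/def2-SVP, in electronic energy, moves the barrier, counted from the reactant at its lowest located minimum, by 0.3 kcal/mol, which counts as about the same.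

That leaves the open-chain product at the far end of the path. The step ends with a reaction energy in electronic energy between the minima at the two ends of the path at B3LYP-D3(BJ)/def2-SVP in the gas phase that comes to -32.1 kcal/mol. The step also shows a reaction energy in electronic energy between the minima at the two ends of the path at ωB97M-V/def2-TZVP//B3LYP-D3(BJ)/def2-SVP in the gas phase that comes to -26.2 kcal/mol.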